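Notes to self on this one. Start at the reactant end of the path, before any bond has started to change, with each molecule bonded as drawn: `CC(C)[C:8]([C:9](C)=[O:5])=[C:3]=[O:4].[CH2:1]=[O:7]>>CC(C)[C:8]1=[C:9](C)[O:5][CH2:1][O:7][C:3]1=[O:4]`.

The step drawn here, read from left to right, is a [4+2] cycloaddition of an alpha-oxoketene with a carbonyl compound to a 1,3-dioxin-4-one.

Take the ketene partner. C8 is its hub: a carbon with no hydrogen on it and three neighbours, namely the central carbon of an isopropyl group, the acetyl carbon C9 and the ketene carbon C3. C9 carries a methyl group and is double-bonded to O5. C3 is the middle atom of the cumulated run C8, C3, O4, double-bonded to both neighbours and bearing no further group. Read from O5 through C9 and C8 to C3, this partner offers a run of four atoms: a double bond, a single bond, a double bond.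

The other partner is formaldehyde. C1 is double-bonded to O7 and carries two hydrogens, with no other group on either atom.

Two bonds form, both between the partners. O5-C1 forms between the acetyl oxygen and the formaldehyde carbon. C3-O7 forms between the ketene carbon and the formaldehyde oxygen. No atom loses a neighbour anywhere in the drawing, so every other change is a change of bond type. C9-C8 rises to a double bond. O5-C9 drops to a single bond. C8-C3 drops to a single bond. C1-O7 drops to a single bond.

The product holds one six-membered ring. Going round it: C8, C9, O5, C1, O7, C3, and back to C8. C1 ends up as a methylene carbon between the two ring oxygens O5 and O7. C3 ends up carrying O4 as a double-bonded oxygen outside the ring, with O7 and C8 as its ring neighbours, which makes an ester group inside the ring. C9 keeps its methyl group and C8 keeps its isopropyl group, and these two carbons now share the ring's double bond.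

So, at the reacting atoms: hydrogens alone on C1, nothing beyond O4 on C3, nothing further on O5 or O7. The methyl group stands on C9, next to O5, and the isopropyl group stands on C8, next to C3.

A bond's progress is the share made of its change in Wiberg bond order from end to end of the path; the energies, electronic, in the gas phase, at B3LYP-D3(BJ)/def2-SVP, count from the complex of the two partners.

7.4 kcal/mol up to the saddle point, -31.6 kcal/mol from end to end of the path.

The saddle point in numbers: O5-C1 2.11 Å (bond order 0.21) and C3-O7 2.13 Å (bond order 0.19).

At the saddle point the two forming bonds have come 19% of their way on the mean; its class, 179 steps computed alike, has a median of 23%, with eight of ten from 17% to 31%: this step lies inside that span.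

These steps split at their median reaction energy, -23.6 kcal/mol: the more downhill half has its saddle points at a median of 21%, the other half at 26%: in this class the bonds have come less far at the saddle points of the more downhill steps; this step is of the more downhill half.

Three classes, computed alike and ordered by their median reaction energies, each with that median and, behind it, the median of how far the bonds have come at its saddle points: 72 steps of the kind a 1,3-dipolar cycloaddition of a nitrile oxide to a thiocarbonyl group: -35.0 kcal/mol, 23%; this step's own class, 179 steps: -23.6 kcal/mol, 23%; 389 steps of the kind a cheletropic loss of carbon monoxide from a cyclic ketone to a diene: +28.9 kcal/mol, 58%.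

On a next step of this step's class allow for 8 points to either side of the class's median: eight of ten or more of its steps lie within that; less far the more downhill that next step is. At the more reliable ωB97M-V/def2-TZVP the median reaction energy for the 1,3-dipolar cycloaddition of a nitrile oxide to a thiocarbonyl group would be about -45 kcal/mol in place of -35.0 kcal/mol.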